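`C1O[CH:7]=[N:2][CH2:9][C@H:6]1[OH:5]`

Let us start with the ring of atoms in which the bonds change: at the saddle point the reacting atoms form a ring of six, namely H5, O5, C6, C9, N2 and C7. You can trace it on the labelled reaction `C1O[CH:7]=[N:2][CH2:9][C@H:6]1[OH:5]>>C(O[CH2:7][N:2]=[CH2:9])[CH:6]=[O:5]`.

What does the reactant `[OH:5][C@@H:6]1[CH2:9][N:2]=[CH:7]OC1` offer? A hydroxyl group, O5 with H5, sits on C6. C6 is bonded to the methylene carbon C9, C9 to N2, and N2 is doubly bonded to C7. Walk round those atoms and you are back at the hydrogen.

Which bonds must change to reach `[CH2:9]=[N:2][CH2:7]OC[CH:6]=[O:5]`? O5-H5 breaks and C7-H5 forms, so the hydrogen passes from oxygen to carbon. C6-C9 breaks, and that opens the reactant's own ring into a chain. O5-C6 rises to a double bond, which leaves an aldehyde at one end of the chain. N2-C9 rises to a double bond, while C7-N2 drops to a single bond, so the imine has moved along by one position.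

Now you need an energy, and an energy needs a convention. Here, barriers are counted from the minimum at the reactant end of the path; unless something else is named they are given in electronic energy, in the gas phase, at B3LYP-D3(BJ)/def2-SVP. The saddle point and the minima on both sides were optimised at that level; every other level is a single point on those structures.

How high is the climb, and how does the number move from one level to another? Take the geometry's own level: the calculation gives a barrier of 66.2 kcal/mol in electronic energy above the minimum at the reactant end of the path at B3LYP-D3(BJ)/def2-SVP in the gas phase. And the energy change across the step? The calculation gives a reaction energy of 21.5 kcal/mol in electronic energy between the minima at the two ends of the path at B3LYP-D3(BJ)/def2-SVP in the gas phase.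

Next, take away the dispersion term and keep the functional and basis set. The calculation then gives a barrier of 66.9 kcal/mol in electronic energy above the minimum at the reactant end of the path at B3LYP/def2-SVP//B3LYP-D3(BJ)/def2-SVP in the gas phase, along with a reaction energy of 20.0 kcal/mol in electronic energy between the minima at the two ends of the path at B3LYP/def2-SVP//B3LYP-D3(BJ)/def2-SVP in the gas phase. As for the correction itself, at B3LYP-D3(BJ)/def2-SVP, in electronic energy, the D3(BJ) dispersion term moves the barrier, counted from the minimum at the reactant end of the path, by 0.7 kcal/mol, which counts as about the same.

Then change the functional and the basis set. What comes out for the same saddle point? The calculation gives a barrier of 73.2 kcal/mol in electronic energy above the minimum at the reactant end of the path at M06-2X/def2-TZVP//B3LYP-D3(BJ)/def2-SVP in the gas phase, and for the step as a whole a reaction energy of 24.7 kcal/mol in electronic energy between the minima at the two ends of the path at M06-2X/def2-TZVP//B3LYP-D3(BJ)/def2-SVP in the gas phase. Set against the geometry's own level, going from B3LYP-D3(BJ)/def2-SVP to M06-2X/def2-TZVP//B3LYP-D3(BJ)/def2-SVP, in electronic energy in the gas phase, raises the barrier, counted from the minimum at the reactant end of the path, by 7.0 kcal/mol.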